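`[F:6][C:5][F:3].CC(C)(OC(F)(F)F)[C:8]#[CH:9]`

Bonds to make: C5-C9 and C5-C8, both from the one carbene carbon to the two alkyne carbons; bonds to break outright: none, as drawn in `[F:6][C:5][F:3].CC(C)(OC(F)(F)F)[C:8]#[CH:9]>>CC(C)(OC(F)(F)F)[C:8]1=[CH:9][C:5]1([F:6])[F:3]`.

As drawn, from left to right, this step is an addition of a singlet carbene to an alkyne (a cyclopropene forms).

Note to self on the partners. The carbene `[F:6][C:5][F:3]` is a single carbon, C5, with F3 and F6 on it and no other substituent. The alkyne `[CH:9]#[C:8]C(C)(C)OC(F)(F)F` is terminal: C9 carries one hydrogen, and C8 carries a carbon with two methyl groups and an oxygen on it. That oxygen bears a trifluoromethyl group. The C9-C8 link is drawn triple in the alkyne and double in the product. New in the product is a three-membered ring of C5, C8 and C9, the cyclopropene. C5 now holds four single bonds, two to fluorine and two into the ring, and C8 and C9 are the two alkene carbons of that ring, C8 with the oxygen-bearing side chain and C9 with its hydrogen.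

Electronic energies in the gas phase, barriers from the separated molecules; both levels on geometries from B3LYP-D3(BJ)/def2-SVP.

This step's barrier is 10.1 kcal/mol at M06-2X/def2-TZVP and 11.9 kcal/mol at ωB97M-V/def2-TZVP: it moves by +1.8 kcal/mol.

The median move among 112 steps of its class computed alike is +1.6 kcal/mol; eight of ten moves range from +1.0 kcal/mol to +1.9 kcal/mol: this step lies inside that span.

For a next step computed alike, put the ωB97M-V/def2-TZVP barrier at the M06-2X/def2-TZVP barrier plus the class's median, allowance 0.6 kcal/mol: of the steps counted, eight of ten or more bear that out.

The bare distance between this step's two barriers is 1.8 kcal/mol; the median puts the sum at 11.7 kcal/mol, a distance of 0.2 kcal/mol: within the allowance.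

This step belongs to the 112 steps counted.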